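`Fc1ccc([C:3]#[C:1][CH2:6][O:9][CH:2]=[CH2:7])cc1`

Look at the ring of six atoms that the reacting centres form at the saddle point: C3, C1, C6, O9, C2 and C7. You can find them in the labelled starting material, `Fc1ccc([C:3]#[C:1][CH2:6][O:9][CH:2]=[CH2:7])cc1`. What is joined to what? C3 and C1 share the triple bond, and C3 also carries the fluorophenyl ring. C1 holds the methylene carbon C6, C6 is bound to O9, and O9 bears the vinyl group made of C2 and C7.

Which bonds have to change? The new bond is C7-C3, which forms. The bond O9-C6 breaks. Around them, C2-O9 rises to a double bond and so does C6-C1, while C7-C2 drops to a single bond and C1-C3 goes from triple to double. What do you get? The product `Fc1ccc([C:3]([CH2:7][CH:2]=[O:9])=[C:1]=[CH2:6])cc1`, an allene with C1 as its central carbon and an aldehyde at C2.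

Now the energies, and you need a convention for them: what follows is electronic energy at B3LYP-D3(BJ)/def2-SVP in the gas phase wherever nothing else is named, with each barrier counted from the minimum at the reactant end of the path. The saddle point and the minima on both sides of it were optimised there, and every other level is a single point on those structures. How does the barrier differ at each of the other levels?

Take the shifts one level at a time. With the def2-TZVP basis under the geometry's own functional, in electronic energy in the gas phase, the change from B3LYP-D3(BJ)/def2-SVP to B3LYP-D3(BJ)/def2-TZVP//B3LYP-D3(BJ)/def2-SVP lowers the barrier, counted from the minimum at the reactant end of the path, by 1.3 kcal/mol. Next, in electronic energy in the gas phase, the change from B3LYP-D3(BJ)/def2-SVP to PBE0-D3(BJ)/def2-TZVP//B3LYP-D3(BJ)/def2-SVP moves the barrier, counted from the minimum at the reactant end of the path, by 0.9 kcal/mol, which counts as about the same. Two levels remain. For the one, in electronic energy in the gas phase, the change from B3LYP-D3(BJ)/def2-SVP to ωB97X-D/6-311+G(d,p)//B3LYP-D3(BJ)/def2-SVP raises the barrier, counted from the minimum at the reactant end of the path, by 4.2 kcal/mol. For the other, in electronic energy in the gas phase, the change from B3LYP-D3(BJ)/def2-SVP to ωB97X-D/def2-TZVP//B3LYP-D3(BJ)/def2-SVP raises the barrier, counted from the minimum at the reactant end of the path, by 5.3 kcal/mol.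

And how high is the barrier itself at each level? In the same order, keeping the structures of the saddle point and of the minima on both sides as B3LYP-D3(BJ)/def2-SVP gave them, the barrier in electronic energy above the minimum at the reactant end of the path in the gas phase is 28.1 kcal/mol at B3LYP-D3(BJ)/def2-SVP, 26.8 kcal/mol at B3LYP-D3(BJ)/def2-TZVP, 29.0 kcal/mol at PBE0-D3(BJ)/def2-TZVP, 32.3 kcal/mol at ωB97X-D/6-311+G(d,p) and 33.3 kcal/mol at ωB97X-D/def2-TZVP.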